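Question: for the addition of `[N-]=[N+]=Nc1ccc(F)cc1` to `CC1=CC1` giving `C[C@]12C[C@H]1N=NN2c1ccc(F)cc1`, what barrier does each level of theory assign to one and the same saddle point, and what is its shift against the level of the geometry?

Answer. Start with the structures as drawn, `Fc1ccc([N:3]=[N+:8]=[N-:4])cc1.C[C:1]1=[CH:6]C1>>C[C@:1]12C[C@H:6]1[N:4]=[N:8][N:3]2c1ccc(F)cc1`. In the azide, N3 carries the para-fluorophenyl ring, N8 is the middle nitrogen with the formal positive charge, and N4 is the terminal nitrogen with the formal negative charge. In the three-membered carbocycle, C1 carries the methyl group and C6 carries a hydrogen; both are also joined to the ring methylene carbon. The aryl-bearing nitrogen meets the methyl-bearing carbon, and the terminal nitrogen meets the carbon with the hydrogen. Two new bonds result: N3-C1 forms and N4-C6 forms. The double bond C1-C6 drops to a single bond, and so does N3-N8. In the product the small carbocycle survives and shares the C1-C6 edge with the new nitrogen-containing ring. At the saddle point the reacting atoms form a ring of five atoms: C1, C6, N4, N8 and N3.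

The saddle point and the minima on both sides were optimised at B3LYP-D3(BJ)/def2-SVP in the gas phase; every other level enters as a single point on those structures. Two things are open. How high is the barrier at each level? How much heat does the addition release at each level?

The convention comes before any energy: barriers are counted from the separated molecules; unless something else is named they are given in electronic energy, in the gas phase, at B3LYP-D3(BJ)/def2-SVP.

As for the barriers, with the saddle point and the minima on both sides kept as optimised at B3LYP-D3(BJ)/def2-SVP, the barrier in electronic energy above the separated molecules in the gas phase comes to 9.1 kcal/mol at B3LYP-D3(BJ)/def2-SVP, 16.7 kcal/mol at B3LYP/def2-SVP, 12.2 kcal/mol at B3LYP-D3(BJ)/def2-TZVP, 12.1 kcal/mol at PBE0-D3(BJ)/def2-TZVP and 16.3 kcal/mol at ωB97X-D/def2-TZVP.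

The reaction energies are taken in the same order of levels. The geometry's own level yields a reaction energy of -51.1 kcal/mol in electronic energy between the separate, relaxed molecules of the two sides at B3LYP-D3(BJ)/def2-SVP in the gas phase. With the dispersion term left out of the name, the result is a reaction energy of -43.5 kcal/mol in electronic energy between the separate, relaxed molecules of the two sides at B3LYP/def2-SVP//B3LYP-D3(BJ)/def2-SVP in the gas phase. Next comes a reaction energy of -44.8 kcal/mol in electronic energy between the separate, relaxed molecules of the two sides at B3LYP-D3(BJ)/def2-TZVP//B3LYP-D3(BJ)/def2-SVP in the gas phase. The calculation then finds a reaction energy of -54.3 kcal/mol in electronic energy between the separate, relaxed molecules of the two sides at PBE0-D3(BJ)/def2-TZVP//B3LYP-D3(BJ)/def2-SVP in the gas phase. The remaining single point has a reaction energy of -51.9 kcal/mol in electronic energy between the separate, relaxed molecules of the two sides at ωB97X-D/def2-TZVP//B3LYP-D3(BJ)/def2-SVP in the gas phase.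

Now the shifts of the barrier, level by level. Set against B3LYP-D3(BJ)/def2-SVP, B3LYP/def2-SVP//B3LYP-D3(BJ)/def2-SVP raises the barrier, counted from the separated molecules, by 7.7 kcal/mol, both in electronic energy in the gas phase. Set against B3LYP-D3(BJ)/def2-SVP, B3LYP-D3(BJ)/def2-TZVP//B3LYP-D3(BJ)/def2-SVP raises the barrier, counted from the separated molecules, by 3.1 kcal/mol, both in electronic energy in the gas phase. Set against B3LYP-D3(BJ)/def2-SVP, PBE0-D3(BJ)/def2-TZVP//B3LYP-D3(BJ)/def2-SVP raises the barrier, counted from the separated molecules, by 3.0 kcal/mol, both in electronic energy in the gas phase. Set against B3LYP-D3(BJ)/def2-SVP, ωB97X-D/def2-TZVP//B3LYP-D3(BJ)/def2-SVP raises the barrier, counted from the separated molecules, by 7.3 kcal/mol, both in electronic energy in the gas phase.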